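`O=[C:5]([N:6]=[N+:4]=[N-:9])[CH2:3]Cl`

A: The forecaster thought of a single shift on seeing the structures: C3 would migrate from C5 to N6, and N6-N4 would break as dinitrogen left.

B: What exactly is drawn?

A: The reactant `[N-:9]=[N+:4]=[N:6][C:5](=O)[CH2:3]Cl` has the carbonyl carbon C5 joined to the chloromethyl carbon C3 and to N6. N6 begins the azide chain, running on to N4 and N9. In the step, C3-C5 breaks, N6-N4 breaks and C3-N6 forms. The products are `N#N` and `O=C=NCCl`.

B: What barrier did that suggest?

A: The forecaster reasoned that chlorine on C3 would destabilise a partly cationic bridging carbon. It expected this to raise the barrier slightly above that of a plain methyl group. It also expected the loss of dinitrogen and a stabilised isocyanate to keep the climb in the range usual for these rearrangements.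

B: And the lengths at the saddle point?

A: The forecaster pictured C3 as bridging, with C3 nearer to C5 than to N6. It expected C3-C5 to be stretched but still largely intact, and it expected C3-N6 to be only partly formed. N6-N4 should be considerably lengthened.

B: What overall look did that give?

A: The forecaster reasoned that the break to nitrogen would be well along while the carbon migration would stand midway. It concluded that the transition state would be central.

B: Now the calculation. How are its energies counted?

A: Throughout, barriers are counted from the reactant at its lowest located minimum; unless something else is named they are given in free energy (harmonic, 1 atm), in the gas phase, at B3LYP-D3(BJ)/def2-TZVP//B3LYP-D3(BJ)/def2-SVP.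

B: How high is the climb?

A: The barrier in free energy (harmonic, 1 atm) above the reactant at its lowest located minimum in the gas phase, always with the saddle point and the minima on both sides as optimised at B3LYP-D3(BJ)/def2-SVP, comes to 33.3 kcal/mol at B3LYP-D3(BJ)/def2-SVP, 30.1 kcal/mol at M06-2X/6-31G(d), 28.7 kcal/mol at M06-2X/def2-TZVP, 36.0 kcal/mol at ωB97X-D/def2-SVP and 27.5 kcal/mol at B3LYP-D3(BJ)/def2-TZVP. The blind forecast of 28.0 kcal/mol for the barrier in free energy (harmonic, 1 atm) above the reactant at its lowest located minimum at B3LYP-D3(BJ)/def2-TZVP//B3LYP-D3(BJ)/def2-SVP in the gas phase was 0.5 kcal/mol too high, which counts as a hit.

B: Does a continuum medium move it?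

A: Going from the gas phase to a conductor-like polarizable continuum model of acetonitrile at B3LYP-D3(BJ)/def2-SVP, in electronic energy, lowers the barrier, counted from the reactant at its lowest located minimum, by 1.1 kcal/mol. Going from the gas phase to the SMD (solvation model based on density) continuum model of acetonitrile at B3LYP-D3(BJ)/def2-SVP, in electronic energy, moves the barrier, counted from the reactant at its lowest located minimum, by 0.5 kcal/mol, which counts as about the same.

B: And the step as a whole?

A: The step carries a reaction energy of -64.0 kcal/mol in free energy (harmonic, 1 atm) between the separate, relaxed molecules of the two sides at B3LYP-D3(BJ)/def2-TZVP//B3LYP-D3(BJ)/def2-SVP in the gas phase.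

B: Now the saddle point itself.

A: The calculation finds a single imaginary frequency of 542i cm-1. The migrating carbon starts from C3-C5 measuring 1.52 Å at the reactant end of the path and reaches C3-C5 measuring 1.61 Å at the transition state. The forecast of 1.80 Å for C3-C5 was 0.19 Å too long.

B: And the new bond?

A: The new bond finishes with C3-N6 measuring 1.41 Å at the product end of the path, and the optimised saddle point has C3-N6 measuring 2.16 Å at the transition state. The forecast of 1.95 Å for C3-N6 was 0.21 Å too short.

B: What about the bond to the departing nitrogen?

A: That one runs from N6-N4 measuring 1.24 Å at the reactant end of the path to N6-N4 measuring 1.82 Å at the transition state.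

B: Can the bonds be put on a common scale?

A: Yes: the bond orders are of Wiberg's kind, in the IAO basis and the charges are IAO charges, at B3LYP-D3(BJ)/def2-SVP. The saddle point carries a bond order of 0.46 for N6-N4 at the transition state, along with a bond order of 0.76 for C3-C5 and a bond order of 0.17 for C3-N6.

B: How far has each one come?

A: N6-N4 stands at 68% of its change in bond order. C3-C5 stands at 22% of its change in bond order. C3-N6 stands at 15% of its change in bond order.

B: And the motion across the barrier?

A: Of the stretching of the three forming and breaking bonds in the imaginary mode, N6-N4 makes up 72%. Along the path the bonds change in one stage, and the structure has a synchronicity of 0.52 at the transition state.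

B: So what is the overall position of the saddle point?

A: The three forming and breaking bonds have made 35% of their change in bond order on average at the transition state. The blind forecast that the transition state would be central does not hold: the saddle point is early.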